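How high is the barrier when this chlorinated nitrile oxide adds to chloroquinone, and is that one number or several?

Start with what is drawn: `Cl[C:9]#[N+:4][O-:5].O=C1C=CC(=O)[CH:6]=[C:7]1Cl>>O=C1C=CC(=O)[C@@H:6]2[C:9](Cl)=[N:4][O:5][C@:7]12Cl`. The small partner is a chain of four atoms: a chlorine on C9, then N4, then O5. C9 and N4 share a triple bond, N4 carries a formal plus charge and O5 a formal minus charge. The other partner is a six-membered ring with two carbonyl groups, and two ring carbons lie between them on each side. C7 bears a chlorine, C6 bears a hydrogen, and each of these two atoms sits next to a carbonyl carbon. The other ring double bond carries two hydrogens and stays as drawn in the product, as do both carbonyl groups.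

The product shows which way round the partners join: C9 is bonded to C6, the carbon with the hydrogen, and O5 to C7, the carbon with the chlorine. Two bonds form, C9-C6 and O5-C7. C6-C7 drops to a single bond. C9 keeps its chlorine, and C7 now carries its chlorine, O5, C6 and a carbonyl carbon. N4 and O5 remain bonded to each other, and the formal charges are gone from the drawing. A new ring runs from C6 through C9, N4, O5 and C7 back to C6, and it shares C6-C7 with the old ring.

At the saddle point the reacting atoms form a ring of five atoms. That saddle point stands between the complex of the partners and the product, so the next thing to ask is its height.

Each number in a solvent rests on single points at the gas-phase geometries, in electronic energy at B3LYP-D3(BJ)/def2-SVP, and is set against the gas phase; the barrier is counted from the complex of the two partners; up to 0.5 kcal/mol counts as about the same. In the calculation the step has a barrier of 9.6 kcal/mol in the gas phase. Acetonitrile raises the barrier by 0.4 kcal/mol in the conductor-like model and raises it by 0.2 kcal/mol in SMD: both count as about the same as in the gas phase. Toluene raises the barrier by 0.2 kcal/mol in the conductor-like model and raises it by 0.3 kcal/mol in SMD: both count as about the same as in the gas phase. Between the two solvents in the conductor-like model the barrier differs by 0.2 kcal/mol, which counts as about the same. By charge is meant the IAO charge. The labelled atoms are C9, N4 and O5 of the small partner and C6 and C7 of the ring; at them C9-C6 and O5-C7 form, C6-C7 drops to a single bond, and C9-N4 drops from a triple to a double bond. At the transition state the labelled atoms bear 0.20 e less charge, signs aside, than at the reactant end of the path. In every 100 steps computed alike whose labelled atoms bear over 0.10 e less charge, signs aside, at the transition state, acetonitrile in the conductor-like model lowers the barrier in 30, raises it in 35 and leaves it about the same in 35: this step belongs to the 35 with about the same barrier; in SMD acetonitrile leaves this step's barrier about the same.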